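`CC(=O)N(C)C[C@@:2]1([N:4](C)C)[N:9]=[N:5]1`

C2 is the centre of this molecule. It stands in a ring with N9 and N5, and it carries two further groups: a dimethylamino group through N4, and a methylene group. That methylene leads on to an amide nitrogen, which bears a methyl group and an acetyl group. N9 and N5 are joined to each other by a double bond. The reactant therefore holds a three-membered ring with a double bond in it.

What do the drawn structures say about the change? The step reads `CC(=O)N(C)C[C@@:2]1([N:4](C)C)[N:9]=[N:5]1>>CC(=O)N(C)C[C:2][N:4](C)C.[N:9]#[N:5]`. C2-N9 and C2-N5 break in this step. N9 and N5 leave as `N#N`, and the ring is gone. C2 remains with two neighbours, N4 and the methylene carbon. The amide end of the chain is drawn alike on both sides. The step drawn here, read from left to right, is a loss of dinitrogen from a diazirine to a carbene.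

How high is the barrier to this change? Barriers are counted from the reactant at its lowest located minimum; unless something else is named they are given in electronic energy, in the gas phase, at ωB97M-V/def2-TZVP//B3LYP-D3(BJ)/def2-SVP. On that footing the step has a barrier in electronic energy above the reactant at its lowest located minimum at ωB97M-V/def2-TZVP//B3LYP-D3(BJ)/def2-SVP in the gas phase that comes to 18.9 kcal/mol.

Is that the one possible place to start counting from? The minimum at the reactant end of the path is a starting point of its own, and from it the calculation finds a barrier in electronic energy above the minimum at the reactant end of the path at ωB97M-V/def2-TZVP//B3LYP-D3(BJ)/def2-SVP in the gas phase that comes to 18.9 kcal/mol.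

What becomes of the number when the geometries stay as they are and the energy is taken at other levels? Here are the five values side by side: the barrier in electronic energy above the reactant at its lowest located minimum in the gas phase, always with the saddle point and the minima on both sides as optimised at B3LYP-D3(BJ)/def2-SVP, comes to 16.0 kcal/mol at B3LYP-D3(BJ)/def2-SVP, 14.8 kcal/mol at B3LYP-D3(BJ)/6-31G(d), 20.7 kcal/mol at M06-2X/def2-TZVP, 18.9 kcal/mol at ωB97X-D/def2-TZVP and 18.9 kcal/mol at ωB97M-V/def2-TZVP.

How far does each of these stand from the level that supplied the geometries? Take them one at a time. Set against B3LYP-D3(BJ)/def2-SVP, B3LYP-D3(BJ)/6-31G(d)//B3LYP-D3(BJ)/def2-SVP lowers the barrier, counted from the reactant at its lowest located minimum, by 1.2 kcal/mol, both in electronic energy in the gas phase. Next, set against B3LYP-D3(BJ)/def2-SVP, M06-2X/def2-TZVP//B3LYP-D3(BJ)/def2-SVP raises the barrier, counted from the reactant at its lowest located minimum, by 4.7 kcal/mol, both in electronic energy in the gas phase. And for the third of them, set against B3LYP-D3(BJ)/def2-SVP, ωB97X-D/def2-TZVP//B3LYP-D3(BJ)/def2-SVP raises the barrier, counted from the reactant at its lowest located minimum, by 2.9 kcal/mol, both in electronic energy in the gas phase.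

Where does the step lead, once the dinitrogen has gone and C2 is left with its two neighbours? The path ends with a reaction energy in electronic energy between the minima at the two ends of the path at B3LYP-D3(BJ)/def2-SVP in the gas phase that comes to -16.8 kcal/mol. The step has a reaction energy in electronic energy between the minima at the two ends of the path at ωB97M-V/def2-TZVP//B3LYP-D3(BJ)/def2-SVP in the gas phase that comes to -21.9 kcal/mol.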